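`C[C:7]([CH3:6])=[C:9](c1ccc(Br)cc1)[CH:2]=[O:4]`

H6-O4 has to be made and H6-C6 has to be broken in `C[C:7]([CH3:6])=[C:9](c1ccc(Br)cc1)[CH:2]=[O:4]>>C[C:7](=[CH2:6])/[C:9](c1ccc(Br)cc1)=[CH:2]\[OH:4]`. As drawn, from left to right, this step is a [1,5] sigmatropic shift of hydrogen from a methyl group, cis to the carbonyl group, to the oxygen of an enone or enal, giving a dienol. The reactant is an aldehyde whose carbon, C2, bears one hydrogen and is double-bonded to O4. C2 is attached to C9, which carries a para-bromophenyl ring and is double-bonded to C7. C7 bears two methyl groups, and one of them is C6, the carbon that holds H6 beside two further hydrogens. Neither C7 nor C9 carries a hydrogen of its own. Between C6 and O4 the chain runs through C7, C9 and C2, and H6 passes from one end of that chain to the other. Along the chain the drawing shifts the double bonds: C6-C7 rises to a double bond, C7-C9 drops to a single bond, C9-C2 rises to a double bond, and C2-O4 drops to a single bond. The product has O4 as a hydroxyl group on C2 and C6 as a methylene end on C7, and across C9-C2 the oxygen is drawn cis to C7. Measured from the reactant at its lowest located minimum, the two barriers share one level, B3LYP-D3(BJ)/def2-SVP, which also gave geometries and harmonic frequencies; the gas counts as ideal, 1 atm, 298.15 K; in this class one molecule passes through the saddle point. Three terms lead from the electronic barrier to the free energy of activation: zero-point energy, thermal enthalpy, and minus the temperature times the entropy, each as a change. The correction of -1.6 kcal/mol carries this step's electronic barrier, 25.4 kcal/mol, to the barrier in free energy, 23.8 kcal/mol. In the 225 steps counted for this class the median correction is -1.6 kcal/mol, four in five from -2.0 kcal/mol to -1.2 kcal/mol; this step's correction lies inside that range. To estimate a further step of this class, take 1.6 kcal/mol off its electronic barrier and expect to be within 0.4 kcal/mol, as for at least four in five counted steps. For this step the median correction gives 23.8 kcal/mol, the computed barrier 23.8 kcal/mol: a gap of 0.0 kcal/mol, inside the margin.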